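`CC(C)(C)[C@H:7]1[CH:1]=[C:4](C)[O:9]1`

The bonds to sort out are O9-C7, O9-C4, C1-C7 and C4-C1, all four in this reaction: `CC(C)(C)[C@H:7]1[CH:1]=[C:4](C)[O:9]1>>CC(C)(C)/[CH:7]=[CH:1]\[C:4](C)=[O:9]`. The step drawn here, read from left to right, is a four-electron ring opening of a 2H-oxete.

Take the starting material as a chemist draws it. It is a four-membered ring of three carbons and one oxygen, with the atoms C7, C1, C4 and O9 in that order around the ring. The ring holds one carbon-carbon double bond, between C1 and C4. O9 is joined by single bonds to both C4 and C7: on the C4 side it is an enol ether oxygen, on the C7 side a plain ether oxygen. C7 is the saturated ring carbon and the one stereocentre of the molecule, and it carries a hydrogen and a tert-butyl group. C1 carries a hydrogen. C4 carries a methyl group. O9 carries nothing outside the ring.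

Four bonds change in the drawing. O9-C7 breaks. O9-C4 rises to a double bond. C1-C7 rises to a double bond. C4-C1 drops to a single bond. No bond forms between atoms that were unbonded in the ring, and no hydrogen changes its carbon.

The product is an open-chain enone with no ring and no stereocentre. Its new features are a ketone at C4, which bears the methyl group, and an alkene between C7 and C1, drawn cis, with the tert-butyl group on C7 and the acetyl group on C1.

Both barriers are electronic energies in the gas phase, counted from the reactant at its lowest located minimum, on geometries from B3LYP-D3(BJ)/def2-SVP. At B3LYP-D3(BJ)/def2-SVP this step's barrier is 28.5 kcal/mol, at B3LYP-D3(BJ)/def2-TZVP 26.7 kcal/mol: a move by -1.8 kcal/mol. Over 206 steps of the class, computed alike, that change has a median of -1.8 kcal/mol; its middle eight tenths run from -2.4 kcal/mol to -1.3 kcal/mol: this step lies inside that span. A next step of this class computed alike: its barrier at B3LYP-D3(BJ)/def2-SVP plus the class's median, give or take 0.6 kcal/mol, is what to expect at B3LYP-D3(BJ)/def2-TZVP: it held in eight of ten or more of these steps. Held against this step: the sum, 26.7 kcal/mol, lies 0.0 kcal/mol from the barrier at B3LYP-D3(BJ)/def2-TZVP, 26.7 kcal/mol: inside the allowance.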